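Notes to self on the ring closure of `CN(C)C/[C:6](C)=[O+:8]\[O-:2]`. One bond has to be made: C6-O2 forms. No bond is broken outright; C6-O8 drops to a single bond. O8 and O2 are already joined in the reactant and stay joined in the product.

Reading the reactant as drawn: C6 carries a methyl group and the methylene arm that leads to the dimethylamino group. C6 is double-bonded to O8, which bears the formal positive charge. O8 is bonded on to O2, the terminal oxygen with the formal negative charge. O2 sits two bonds from C6, so the closure joins the two ends of a three-atom chain. In the product `CN(C)C[C:6]1(C)[O:2][O:8]1` both formal charges are gone, and C6, O2 and O8 are all singly bonded to one another. The amine arm and the methyl group are drawn the same on both sides of the arrow.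

At the saddle point the reacting atoms C6, O8 and O2 form a ring of three atoms. The saddle point and the minima on both sides of it were optimised at B3LYP-D3(BJ)/def2-SVP; every other level is a single point on those geometries.

Questions to keep in view. How high is the climb at the level of the geometries? What do the other three levels give for it? How much does each change of level move the number, and which way?

Convention before any energy: barriers are counted from the minimum at the reactant end of the path; unless something else is named they are given in electronic energy, in the gas phase, at B3LYP-D3(BJ)/def2-SVP.

Starting with the level of the geometries, the calculation gives a 21.3 kcal/mol barrier in electronic energy above the minimum at the reactant end of the path at B3LYP-D3(BJ)/def2-SVP in the gas phase. Next I go through the other levels by name. The calculation gives a 21.5 kcal/mol barrier in electronic energy above the minimum at the reactant end of the path at B3LYP/def2-SVP//B3LYP-D3(BJ)/def2-SVP in the gas phase. Then comes a 22.0 kcal/mol barrier in electronic energy above the minimum at the reactant end of the path at M06-2X/def2-TZVP//B3LYP-D3(BJ)/def2-SVP in the gas phase. The fourth entry from the calculation is a 19.5 kcal/mol barrier in electronic energy above the minimum at the reactant end of the path at ωB97M-V/def2-TZVP//B3LYP-D3(BJ)/def2-SVP in the gas phase.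

Now the energy between the two ends of the path, same order of levels. The calculation gives a -19.4 kcal/mol reaction energy in electronic energy between the minima at the two ends of the path at B3LYP-D3(BJ)/def2-SVP in the gas phase. It also gives a -19.4 kcal/mol reaction energy in electronic energy between the minima at the two ends of the path at B3LYP/def2-SVP//B3LYP-D3(BJ)/def2-SVP in the gas phase. Then there is a -25.9 kcal/mol reaction energy in electronic energy between the minima at the two ends of the path at M06-2X/def2-TZVP//B3LYP-D3(BJ)/def2-SVP in the gas phase. The calculation closes this row with a -24.2 kcal/mol reaction energy in electronic energy between the minima at the two ends of the path at ωB97M-V/def2-TZVP//B3LYP-D3(BJ)/def2-SVP in the gas phase.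

Finally the shifts of the barrier against the level of the geometries, again in the same order. According to the calculation, in electronic energy in the gas phase, the change from B3LYP-D3(BJ)/def2-SVP to B3LYP/def2-SVP//B3LYP-D3(BJ)/def2-SVP moves the barrier, counted from the minimum at the reactant end of the path, by 0.2 kcal/mol, which counts as about the same. For the next level, in electronic energy in the gas phase, the change from B3LYP-D3(BJ)/def2-SVP to M06-2X/def2-TZVP//B3LYP-D3(BJ)/def2-SVP moves the barrier, counted from the minimum at the reactant end of the path, by 0.7 kcal/mol, which counts as about the same. For the remaining level, in electronic energy in the gas phase, the change from B3LYP-D3(BJ)/def2-SVP to ωB97M-V/def2-TZVP//B3LYP-D3(BJ)/def2-SVP lowers the barrier, counted from the minimum at the reactant end of the path, by 1.8 kcal/mol.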